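Can you take me along this step, from one end of the path to the other: `O=Cc1cccc([C:4]#[N+:5][S-:6])c1.Br[C:8]#[CH:3]>>O=Cc1cccc(-[c:4]2[n:5][s:6][cH:3][c:8]2Br)c1`?

Gladly; start at the reactant end, with the structures as they are drawn. One partner is `O=Cc1cccc([C:4]#[N+:5][S-:6])c1`. Its chain runs from C4 through N5 to S6: C4 is triple-bonded to N5, N5 carries the formal positive charge, S6 carries the formal negative charge, and C4 is attached to a benzene ring that also bears an aldehyde group. The other partner is `Br[C:8]#[CH:3]`, a small molecule with a triple bond between C8 and C3, bromine on C8 and hydrogen on C3. The step drawn here, read from left to right, is a 1,3-dipolar cycloaddition of a nitrile sulfide to an alkyne.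

Now read the other side of the arrow, `O=Cc1cccc(-[c:4]2[n:5][s:6][cH:3][c:8]2Br)c1`. Two bonds form: C4-C8 and S6-C3. Each joins an end of one partner to an end of the other, so a five-membered ring closes, made of C4, N5, S6, C3 and C8. The bromine stays on C8, the hydrogen stays on C3, and the benzene ring stays on C4. The aldehyde group stands apart from all this: none of its bonds is drawn as changing.

Three things are open now: where the transition state lies, how high the barrier is, and what C4-C8 and S6-C3 look like along the way. Two conventions come in here. Barriers are counted from the complex of the two partners; unless something else is named they are given in electronic energy, in the gas phase, at B3LYP-D3(BJ)/def2-SVP. Alongside that, bond orders are Wiberg bond orders in the IAO basis and charges are IAO charges. The path runs in one stage.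

Where does the transition state lie? The transition state lies at 23% of the stretch of the path in which the bonds change. How far have the bond changes come there? Judged by how far the bond changes have come at the transition state, 18% on average (under 40% early, over 60% late), the transition state is early; the per cent of the stretch says where it lies on the way, which is another measure. What do C4-C8 and S6-C3 look like at that point? At 23% of the stretch of the path in which the bonds change the electronic energy at B3LYP-D3(BJ)/def2-SVP in the gas phase is 15.2 kcal/mol above the complex of the two partners, with C4-C8 at 2.39 Å (bond order 0.20), S6-C3 at 2.68 Å (0.25).

How high is the climb? In the calculation it comes out as a 15.2 kcal/mol barrier in electronic energy above the complex of the two partners at B3LYP-D3(BJ)/def2-SVP in the gas phase. Beside it stands a 17.1 kcal/mol barrier in electronic energy above the complex of the two partners at ωB97M-V/def2-TZVP//B3LYP-D3(BJ)/def2-SVP in the gas phase.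

What do C4-C8 and S6-C3 look like as the path goes on? At 96% of the stretch of the path in which the bonds change the electronic energy at B3LYP-D3(BJ)/def2-SVP in the gas phase is 61.0 kcal/mol below the complex of the two partners, with C4-C8 at 1.48 Å (bond order 1.15), S6-C3 at 1.91 Å (1.09). At 96% of that stretch the path is not yet at its end: the energy there lies 15.4 kcal/mol above the minimum at the product end of the path. The calculation gives a -76.4 kcal/mol reaction energy in electronic energy between the minima at the two ends of the path at B3LYP-D3(BJ)/def2-SVP in the gas phase. This step's reaction energy is better taken from ωB97M-V/def2-TZVP, which on the same geometries gives -85.2 kcal/mol.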